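`c1cc([C@H:4]([CH:1]=[CH2:9])[S:7][C:6]#[N:8])ccn1>>c1cc(/[CH:4]=[CH:1]/[CH2:9][N:8]=[C:6]=[S:7])ccn1`

`C1CCC([C@@H:4]([CH:1]=[CH2:9])[S:7][C:6]#[N:8])C1>>C1CCC(/[CH:4]=[CH:1]/[CH2:9][N:8]=[C:6]=[S:7])C1`

The two reactions drawn here belong to one class: read from left to right, each is a [3,3]-sigmatropic rearrangement of an allylic cyanate or thiocyanate to an isocyanate or isothiocyanate.

One change between the two drawings: the group on C4, a 4-pyridyl ring in the 4-pyridyl member and a cyclopentyl ring in the cyclopentyl member. The pyridine ring is six-membered, has one ring nitrogen, and reaches C4 through the carbon para to that nitrogen; the cyclopentyl ring is five saturated carbons. The rest of each reactant is identical: C4 carries one hydrogen, a vinyl unit (C1 double-bonded to the terminal C9) and S7, and S7 carries the cyano group, C6 triple-bonded to N8. Both reactants are allylic thiocyanates.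

Bond changes, the same in both members: N8-C9 forms and S7-C4 breaks. C6-S7 rises to a double bond, C4-C1 rises to a double bond, and C1-C9 drops to a single bond. N8-C6, triple in the reactant, is double in the product. At the transition state the reacting atoms form a ring of six atoms: C4, C1, C9, N8, C6, S7. Position to remember: the changed group sits directly on C4, a reacting atom and one end of the bond that breaks. Each product is an isothiocyanate: the nitrogen-carbon-sulfur chain hangs on the methylene C9, and the new alkene is drawn trans, with the ring group on C4.

The energies in both media rest on the geometries optimised in the gas phase; no lower barrier is named where the two lie within 1.0 kcal/mol; the zero of both barriers is the reactant at its lowest located minimum; electronic energy and the level B3LYP-D3(BJ)/def2-SVP apply to every barrier here.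

In the gas phase one finds a barrier of 12.7 kcal/mol for the 4-pyridyl member and of 16.3 kcal/mol for the cyclopentyl member; the 4-pyridyl member's is the lower by 3.6 kcal/mol.

In a conductor-like polarizable continuum model of toluene the calculation gives 12.4 kcal/mol for the 4-pyridyl member and 15.8 kcal/mol for the cyclopentyl member: the two lie 3.4 kcal/mol apart, and the 4-pyridyl member has the lower barrier.

With the change of medium the 4-pyridyl member's barrier moves by -0.3 kcal/mol and the cyclopentyl member's by -0.5 kcal/mol; with its sign, as the cyclopentyl member's barrier less the 4-pyridyl member's, the gap reads +3.6 kcal/mol and then +3.4 kcal/mol: a move of 0.2 kcal/mol.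

For the 212 pairs counted in this class, which 155 reactions make up, a single barrier moves by a median of 0.6 kcal/mol, the gap of a pair by a median of 0.4 kcal/mol, signs left aside; eight of ten gaps stay within 1.0 kcal/mol; of the 144 pairs whose gap is called in the gas phase, the order in the conductor-like model of toluene is the same in 140, the reverse in none and too close to call in 4; this pair is one of those counted.

As for a further pair of this class, carry the gap over from the gas phase to the conductor-like model of toluene unchanged and allow 1.0 kcal/mol, which covers eight cases of ten; a single barrier moves further, though by less than twice as much: 0.6 kcal/mol in the median against 0.4 kcal/mol; none of these numbers says how accurate the continuum model is.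

Worked on this pair: a move of 0.2 kcal/mol, within the allowance of 1.0 kcal/mol; the order of the two holds, with the 4-pyridyl member the lower in the gas phase as in the conductor-like model of toluene.

How often such an estimate holds was counted on some computed cases of the class; for further cases it may hold less often.

B3LYP-D3(BJ)/def2-SVP puts the gas-phase barriers too low: on the same geometries ωB97M-V/def2-TZVP gives 23.1 kcal/mol for the 4-pyridyl member and 24.8 kcal/mol for the cyclopentyl member.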